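How far has each of the four reacting bonds come when this step reaches its saddle point? The step as drawn is `CC(C)[c:9]1nc[cH:1][n:7][n:3]1.c1coc([C:2]#[CH:6])c1>>CC(C)[c:9]1nc[cH:1][c:2](-c2ccco2)[cH:6]1.[N:7]#[N:3]`. As drawn, from left to right, this step is a Diels-Alder reaction of a triazine or pyridazine with an alkyne in which dinitrogen leaves in the same kinetic step. From the saddle point the path followed at this level leads down to the aromatic ring and dinitrogen and passes the bicyclic adduct's geometry without stopping at a minimum.

Which atoms take part? Partner A is `CC(C)[c:9]1nc[cH:1][n:7][n:3]1`, which bears C1, N3, N7 and C9, and partner B is `[CH:6]#[C:2]c1ccco1`, which bears C2 and C6. The ring of partner A has six atoms, and N3 and N7 are neighbours in it. C9 carries the isopropyl group and C1 a hydrogen; on partner B, C2 carries the furan ring and C6 a hydrogen, and the triple bond joins these two carbons. Two bonds form, C9-C6 and C1-C2. Two break, C9-N3 and N7-C1, and N3 and N7 leave as dinitrogen.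

C9 bears a substituent and C1 a hydrogen: are the two new bonds of one length at the saddle point, and how far have the two old ones stretched? Partner A starts from a C9-N3 distance of 1.34 Å at the reactant end of the path and an N7-C1 distance of 1.33 Å. At the saddle point the optimised structure has 2.11 Å for C9-C6 and 2.25 Å for C1-C2 and 1.39 Å for C9-N3 and 1.37 Å for N7-C1 at the transition state.

How far has each bond come in bond order? The charges are IAO charges and the bond orders are of Wiberg's kind, in the IAO basis, at B3LYP-D3(BJ)/def2-SVP. C9-C6 stands at 26% of its change in bond order at the transition state, and C1-C2 stands at 22% of its change in bond order. At the transition state, C9-C6 and C1-C2 are about equally far along, and along the path C9-C6 and C1-C2 change together. On the bonds that break, C9-N3 stands at 17% of its change in bond order at the transition state, and N7-C1 stands at 15% of its change in bond order.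

In what order do the making and the breaking run? Along the path C9-C6 changes before C9-N3, and along the path N7-C1 lags behind C1-C2. The four forming and breaking bonds have made 20% of their change in bond order on average at the transition state, and the transition state is early. The path runs in two stages through a single transition state, with no minimum between them.

What moves in the motion that carries the system across? The saddle point has a single imaginary frequency of 480i cm-1. C9-C6 makes up 51% of the stretching of the four forming and breaking bonds in the imaginary mode, and C1-C2 makes up 46% of the stretching of the four forming and breaking bonds in the imaginary mode.

Which partner gives electrons? Partner B has given up 0.03 e of charge at the transition state, and partner A has taken up 0.03 e of charge at the transition state.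

How high is the climb, and where does the step end? The level is PBE0-D3(BJ)/def2-TZVP//B3LYP-D3(BJ)/def2-SVP in the gas phase, the energies are given in electronic energy and a barrier is counted from the separated molecules, unless something else is named. The calculation gives a barrier that comes to 19.0 kcal/mol in electronic energy above the separated molecules at PBE0-D3(BJ)/def2-TZVP//B3LYP-D3(BJ)/def2-SVP in the gas phase. The step closes with a reaction energy that comes to -100.3 kcal/mol in electronic energy between the separate, relaxed molecules of the two sides at PBE0-D3(BJ)/def2-TZVP//B3LYP-D3(BJ)/def2-SVP in the gas phase.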